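The bonds to be made and broken are read from the labelled reaction `C=C/[CH:7]=[N+:2](\C)[CH2-:1].COC[C:9]#[CH:3]>>C=C[C@H:7]1[N:2](C)[CH2:1][CH:3]=[C:9]1COC`. As drawn, from left to right, this step is a 1,3-dipolar cycloaddition of an azomethine ylide to an alkyne. The left side holds two molecules. The ylide is an open chain in which C7 and N2 share a double bond; N2 carries the formal positive charge, a methyl group and C1, and C1 is a methylene carbon with the formal negative charge. C7 holds one hydrogen and a vinyl group. The alkyne is a methyl propargyl ether: C9 and C3 share the triple bond, C3 carries one hydrogen, and C9 carries a methoxymethyl group. The right side is one neutral molecule, a five-membered nitrogen ring running C7, N2, C1, C3, C9. Two new bonds stand in it: C7-C9 forms between the vinyl-bearing carbon of the ylide and the substituted alkyne carbon, and C1-C3 forms between the methylene carbon and the hydrogen-bearing alkyne carbon. No drawn connection between two atoms is lost. C7-N2 drops to a single bond, and C9-C3 is a double bond in the ring. C7 is a stereocentre in the product, drawn with one configuration. Each reaction energy is taken between the separate, relaxed molecules of the two sides; the geometries come from B3LYP-D3(BJ)/def2-SVP and stay the same at both levels; the comparison is of electronic energies in the gas phase. The reaction energy of this step is -80.2 kcal/mol at B3LYP-D3(BJ)/def2-SVP, -84.7 kcal/mol at ωB97M-V/def2-TZVP; the shift is -4.5 kcal/mol. Over 482 counted steps of this class, the median shift is -3.8 kcal/mol, with eight of ten between -5.5 kcal/mol and -1.4 kcal/mol; among those counted, this step lies inside that span. On a further step of the class, the estimate of the reaction energy at ωB97M-V/def2-TZVP is the value at B3LYP-D3(BJ)/def2-SVP less 3.8 kcal/mol, give or take 2.4 kcal/mol (how far the span above reaches from its median); the margin is on the shift between the two levels alone, not on how accurate either level is. On this step: -80.2 kcal/mol less 3.8 kcal/mol gives -84.0 kcal/mol; the calculation at ωB97M-V/def2-TZVP has -84.7 kcal/mol, 0.7 kcal/mol away, inside the margin.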